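Look at the reaction as drawn, and at the groups that sit on its reacting atoms: `COC(=O)c1ccc(/[N:5]=[CH:3]/[O:8][C:7](C)=O)cc1>>COC(=O)c1ccc([N:5]([CH:3]=[O:8])[C:7](C)=O)cc1`. The step drawn here, read from left to right, is a Mumm rearrangement.

Start on the left. What is the reactant? N5 carries a benzene ring, and that ring bears a methyl ester at the position opposite N5. N5 is double-bonded to C3, and C3 holds one hydrogen and O8. O8 is bonded in turn to C7, the carbonyl carbon of an acetyl group, so C7 has a carbonyl oxygen and a methyl group as its other neighbours. You can trace one chain, then, from the ring through N5, C3 and O8 to C7.

Now read the right side. What is the product? N5 is a nitrogen with three single bonds: to the ring, to C3 and to C7. C3 is now the carbon of a formyl group, with its hydrogen and a double bond to O8. Two acyl groups, a formyl and an acetyl, share one nitrogen.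

Which bonds are new, and which are gone? N5-C7 forms and O8-C7 breaks: the acetyl carbon C7 passes from O8 to N5. C3-O8 rises to a double bond, and C3-N5 drops to a single bond. O8 ends up bonded to C3 alone, as the formyl oxygen.

The geometries come from B3LYP-D3(BJ)/def2-SVP and stay the same at both levels; electronic energies in the gas phase are used throughout; a reaction energy is the difference between the reactant and the product, each at its lowest located minimum. From B3LYP/def2-SVP to B3LYP-D3(BJ)/def2-SVP this step's reaction energy goes from -8.5 kcal/mol to -11.5 kcal/mol: a shift of -3.0 kcal/mol. In this class, with 147 steps counted, the shift has its median at -2.5 kcal/mol; -3.3 kcal/mol to -1.1 kcal/mol holds eight of ten; among those counted, this step lies inside that span. For a further step in this class, take 2.5 kcal/mol off the value at B3LYP/def2-SVP, and the result estimates its reaction energy at B3LYP-D3(BJ)/def2-SVP; the margin is 1.4 kcal/mol, as far as that span reaches from the median; such a margin covers the move from one level to the other and says nothing of the error left at the second. For this step the rule yields -8.5 kcal/mol less 2.5 kcal/mol, that is -11.0 kcal/mol; at B3LYP-D3(BJ)/def2-SVP the calculation gives -11.5 kcal/mol; 0.5 kcal/mol apart, inside the margin.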